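The reaction as drawn is `C[CH2:3][OH:9].C/[N:4]=[CH:8]/CC1OCCO1>>C[CH:3]=[O:9].C[NH:4][CH2:8]CC1OCCO1`. C3 carries a methyl group, the oxygen O9 and H3, and O9 carries H9. N4 carries a methyl group and stands in a double bond to C8. C8 carries a methylene group, and that group leads on to a ring carbon. That ring has five atoms, two of them oxygen.

As drawn, from left to right, this step is an uncatalysed transfer of two hydrogens from an alcohol to an imine.

Two bonds form, H3-C8 and H9-N4, and two break, H3-C3 and O9-H9. C3-O9 rises to a double bond and C8-N4 drops to a single bond.

What would one expect from these structures? The forecaster judged that the alkyl chain on C8 would neither activate that carbon strongly toward hydride nor stabilize much charge. It thought the methyl group on C3 would ease the loss of hydride only modestly. It reasoned that an uncatalysed step would have to pay in full for breaking H3-C3.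

The forecaster expected H9 to move easily between O9 and N4, and it expected the passage of H3 from C3 to C8 to be the harder motion. It concluded that H9-N4 would change before O9-H9. The forecaster pictured a central transition state. It thought the path would run in two stages, with H9 moving and then H3.

Throughout, unless something else is named, barriers are counted from the complex of the two partners and given in electronic energy, in the gas phase, at B3LYP-D3(BJ)/def2-SVP, and bond orders are Wiberg bond orders in the IAO basis and charges are IAO charges.

How high is the climb? The calculation gives a barrier that comes to 40.7 kcal/mol in electronic energy above the complex of the two partners at ωB97M-V/def2-TZVP//B3LYP-D3(BJ)/def2-SVP in the gas phase. Beside it stands a barrier that comes to 35.5 kcal/mol in electronic energy above the complex of the two partners at B3LYP-D3(BJ)/def2-SVP in the gas phase. The blind forecast of 36.0 kcal/mol for the barrier in electronic energy above the complex of the two partners at B3LYP-D3(BJ)/def2-SVP in the gas phase proved 0.5 kcal/mol too high, which counts as a hit.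

Where on the way does the transition state lie? The transition state comes at 42% of the stretch of the path in which the bonds change. The blind forecast that the transition state would be central holds: the four forming and breaking bonds have made 50% of their change in bond order at the transition state, on average: by that measure (under 40% early, over 60% late) it is central; where it lies on the way, in per cent of the stretch, is another measure.

Do the bonds change together or one after the other? H9-N4 reaches half of its change at 36% of the stretch of the path in which the bonds change, and O9-H9 reaches half of its change at 36% of that stretch. In the calculation, H3-C3 reaches half of its change at 48% of that stretch, and H3-C8 reaches half of its change at 49% of that stretch. The blind forecast that H9-N4 would change before O9-H9 along the path stays open: the calculation does not settle it.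

For the course of the whole path, the forecast that the path would run in two stages does not hold: the path runs in one stage.

The atoms to look at now are H3, C3 and C8. 49% into the stretch of the path in which the bonds change, the electronic energy at B3LYP-D3(BJ)/def2-SVP in the gas phase stands at 34.2 kcal/mol above the complex of the two partners; H3-C8 is 1.42 Å long (bond order 0.46), H9-N4 is 1.08 Å long (0.69), H3-C3 is 1.37 Å long (0.45), O9-H9 is 1.45 Å long (0.21).

H3-C8 and H9-N4, the two new bonds, come next. 95% into that stretch the energy stands at 14.0 kcal/mol; H3-C8 is 1.12 Å long (bond order 0.87), H9-N4 is 1.02 Å long (0.85), H3-C3 is 1.91 Å long (0.06), O9-H9 is 1.77 Å long (0.06).

From the point at 95% of that stretch the energy has 8.6 kcal/mol yet to fall to the minimum at the product end of the path. Overall the step has a reaction energy that comes to 5.4 kcal/mol in electronic energy between the minima at the two ends of the path at B3LYP-D3(BJ)/def2-SVP in the gas phase.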